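The forecaster could see the two drawn molecules, the product, the bonds that change and the exo shape asked for; no energy, no length and no bond order of the calculation was in view. The reaction is `CO/[CH:5]=[CH:4]/[CH:3]=[CH2:8].N#C/[CH:1]=[CH:2]\C#N>>CO[C@@H:5]1[CH:4]=[CH:3][CH2:8][C@@H:1](C#N)[C@H:2]1C#N`. On the naming, partner A is `[CH2:8]=[CH:3]/[CH:4]=[CH:5]/OC`, which bears C3, C4, C5 and C8, and partner B is `N#C/[CH:1]=[CH:2]\C#N`, which bears C1 and C2. Read off the drawings, C8-C1 forms and C5-C2 forms, and the product is a six-membered ring. C5 carries the methoxy group, C8 is a plain methylene end, and C1 and C2 each carry a cyano group.

The forecaster reasoned that the methoxy oxygen would push up the occupied frontier orbital of the four-carbon partner and weight it toward C8. It reasoned that the two cyano groups would pull down the empty frontier orbital of the other partner. From that pairing the forecaster expected a barrier on the easy side for a ring closure of this kind. The forecaster argued that C8-C1 should be the tighter contact at the saddle point, and that C5-C2 should stay longer. In the forecaster's view the oxygen could steady some positive character on C5 while the other end closes. The forecaster concluded that the strong polarization should let the saddle point come early, before much new bonding would have developed.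

Now to the optimised saddle point, where the reacting atoms form a ring of six atoms. It has a single imaginary frequency of 432i cm-1. At the methylene end the structure shows C8-C1 at 2.07 Å at the transition state. For this contact, the forecast of 2.10 Å for C8-C1 is 0.03 Å longer than the calculated value and counts as a hit. At the carbon that bears the methoxy group the geometry has C5-C2 at 2.48 Å. The forecast of 2.55 Å for C5-C2 is 0.07 Å longer than the calculated value and counts as a hit.

How far has the bonding come at that point? A word on the measures: the bond orders are of Wiberg's kind, in the IAO basis and the charges are IAO charges, at B3LYP-D3(BJ)/def2-SVP. By that count C8-C1 has made 47% of its change in bond order at the transition state, and C5-C2 has made 25% of its change in bond order. The calculation adds that on average the two forming bonds stand at 36% of their change in bond order. On the place of the saddle point along the path, the blind forecast that the transition state would be early holds: this is an early transition state.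

The electron flow between the two molecules can be followed as well: partner A has given up 0.29 e of charge at the transition state. The frontier orbitals leave a gap of 2.5 eV from the HOMO of partner A to the LUMO of partner B at B3LYP-D3(BJ)/def2-SVP.

What remains is the height of the climb. As to conventions, what follows is electronic energy at ωB97X-D/def2-SVP on geometries from B3LYP-D3(BJ)/def2-SVP in the gas phase wherever nothing else is named, with each barrier counted from the separated molecules. The geometry level itself gives a barrier of 9.1 kcal/mol in electronic energy above the separated molecules at B3LYP-D3(BJ)/def2-SVP in the gas phase. In its breakdown, the 22.1 kcal/mol of electronic energy to distort partner A, the 12.8 kcal/mol of electronic energy to distort partner B and the electronic interaction energy of -25.8 kcal/mol between them add up to the barrier of 9.1 kcal/mol in electronic energy above the separated molecules at B3LYP-D3(BJ)/def2-SVP in the gas phase. The ring closure ends with a reaction energy in electronic energy between the separate, relaxed molecules of the two sides at ωB97X-D/def2-SVP//B3LYP-D3(BJ)/def2-SVP in the gas phase that comes to -48.4 kcal/mol. The single-point energies yield a barrier of 12.7 kcal/mol in electronic energy above the separated molecules at ωB97X-D/def2-SVP//B3LYP-D3(BJ)/def2-SVP in the gas phase. Regarding that figure, the blind forecast of 13.5 kcal/mol for the barrier in electronic energy above the separated molecules at ωB97X-D/def2-SVP//B3LYP-D3(BJ)/def2-SVP in the gas phase lies 0.8 kcal/mol over the calculated value and counts as a hit.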